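The diene `[CH2:6]=[CH:9][C:4](=[CH2:1])Br` carries a bromine on C4, one of its two inner carbons. The other inner carbon, C9, bears only a hydrogen, and both ends, C1 and C6, are plain methylene groups. Its partner `C[N:3]=[O:5]` is a nitrogen-oxygen double bond with a methyl group on N3 and nothing further on O5.

In the product `C[N:3]1[CH2:6][CH:9]=[C:4](Br)[CH2:1][O:5]1` the nitrogen sits on C6 and the oxygen on C1. So two bonds form: C6-N3 is a new bond, and C1-O5 is a new bond. C6-C9 drops to a single bond, C4-C1 drops to a single bond, and N3-O5 drops to a single bond, while C9-C4 rises to a double bond. The bromine stays on C4, now on the ring double bond, next to the methylene group that holds the oxygen. At the saddle point the reacting atoms form a ring of six atoms, in the exo arrangement. The saddle point and the minima on both sides were optimised at B3LYP-D3(BJ)/def2-SVP, and every other level named below is a single point on those structures.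

How high is the climb, and how does that figure move when these same structures are handed to another level? A word on bookkeeping comes before any energy: what follows is electronic energy at B3LYP-D3(BJ)/def2-SVP in the gas phase wherever nothing else is named, with each barrier counted from the separated molecules.

The shifts come ahead of the barriers. Keeping the name of the method and swapping only the basis set, set against B3LYP-D3(BJ)/def2-SVP, B3LYP-D3(BJ)/6-31G(d)//B3LYP-D3(BJ)/def2-SVP moves the barrier, counted from the separated molecules, by 0.4 kcal/mol, which counts as about the same, both in electronic energy in the gas phase. Going the other way about, set against B3LYP-D3(BJ)/def2-SVP, PBE0-D3(BJ)/def2-SVP//B3LYP-D3(BJ)/def2-SVP moves the barrier, counted from the separated molecules, by 0.7 kcal/mol, which counts as about the same, both in electronic energy in the gas phase. For the third alternative, set against B3LYP-D3(BJ)/def2-SVP, ωB97X-D/def2-TZVP//B3LYP-D3(BJ)/def2-SVP raises the barrier, counted from the separated molecules, by 9.3 kcal/mol, both in electronic energy in the gas phase.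

Now the barriers themselves, in the same order: keeping the structures of the saddle point and of the minima on both sides as B3LYP-D3(BJ)/def2-SVP gave them, the barrier in electronic energy above the separated molecules in the gas phase is 11.8 kcal/mol at B3LYP-D3(BJ)/def2-SVP, 11.5 kcal/mol at B3LYP-D3(BJ)/6-31G(d), 11.1 kcal/mol at PBE0-D3(BJ)/def2-SVP and 21.1 kcal/mol at ωB97X-D/def2-TZVP.

What does the ring closure return? At the level of the geometries the calculation gives a reaction energy in electronic energy between the separate, relaxed molecules of the two sides at B3LYP-D3(BJ)/def2-SVP in the gas phase that comes to -37.4 kcal/mol. With the other basis set there is a reaction energy in electronic energy between the separate, relaxed molecules of the two sides at B3LYP-D3(BJ)/6-31G(d)//B3LYP-D3(BJ)/def2-SVP in the gas phase that comes to -36.9 kcal/mol. Next comes a reaction energy in electronic energy between the separate, relaxed molecules of the two sides at PBE0-D3(BJ)/def2-SVP//B3LYP-D3(BJ)/def2-SVP in the gas phase that comes to -45.1 kcal/mol. The final single points yield a reaction energy in electronic energy between the separate, relaxed molecules of the two sides at ωB97X-D/def2-TZVP//B3LYP-D3(BJ)/def2-SVP in the gas phase that comes to -35.3 kcal/mol.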